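The tert-butyl member: `CC(C)(C)[C:7]1=[CH:8][C@@H:5](C)[C:9](=[O:4])[CH2:2]1>>CC(C)(C)[C:7](/[CH:8]=[CH:5]/C)=[CH2:2].[C-:9]#[O+:4]`

The formyl member: `C[C@H:5]1[CH:8]=[C:7](C=O)[CH2:2][C:9]1=[O:4]>>C/[CH:5]=[CH:8]/[C:7](C=O)=[CH2:2].[C-:9]#[O+:4]`

The two reactions shown share their class: either one, taken from left to right as drawn, is a cheletropic loss of carbon monoxide from a cyclic ketone to a diene.

Same in both: the left-hand side is one molecule, a five-membered ring of C2, C9, C5, C8 and C7, with C9 doubly bonded to O4, a methyl group on C5 and a ring double bond C7-C8. The right-hand side is two molecules: carbon monoxide, made of C9 and O4, and an open-chain diene with the carbon sequence C2, C7, C8, C5. Gone are C5-C9 and C2-C9, so the ring is open and C9 leaves with its oxygen. No new bond joins two atoms that were unbonded on the left. The changes on the right sit on pairs already bonded: C5-C8 rises to a double bond, C7-C2 rises to a double bond, C8-C7 drops to a single bond, and C9-O4 is drawn as a triple bond.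

The one changed group is on C7: tert-butyl in the tert-butyl member, formyl in the formyl member. It stands directly on C7 on both sides, and C7 is an atom whose bonds change. On the left, C2 lies between C7 and C9, which puts the group's ring carbon two bonds from C9. On the right, C7 is an inner carbon of the diene, bonded to C2 and C8.

What is compared throughout is the electronic reaction energy in the gas phase; reactants and products keep the structures optimised at B3LYP-D3(BJ)/def2-SVP, at whichever level their energy is computed; two reaction energies within 1.0 kcal/mol of each other are too close to call; otherwise the more negative one is named as the lower; both reaction energies are defined alike: the difference between the separate, relaxed molecules of the two sides, with the left-hand side subtracted.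

At B3LYP-D3(BJ)/def2-SVP the tert-butyl member shows a reaction energy of 32.3 kcal/mol, the formyl member one of 28.5 kcal/mol: the formyl member is lower in reaction energy by 3.8 kcal/mol.

The tert-butyl member's reaction energy at ωB97M-V/def2-TZVP amounts to 27.2 kcal/mol, the formyl member's to 24.5 kcal/mol: a difference of 2.7 kcal/mol, and the formyl member lies lower.

Subtracting the tert-butyl member's reaction energy from the formyl member's gives the energy of a formal exchange: the formyl member's reaction forwards, the tert-butyl member's backwards.

From B3LYP-D3(BJ)/def2-SVP to ωB97M-V/def2-TZVP, -5.1 kcal/mol is the shift of the tert-butyl member's reaction energy and -4.0 kcal/mol that of the formyl member's; the difference was -3.8 kcal/mol and becomes -2.7 kcal/mol: a change of 1.1 kcal/mol.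

For 320 pairs from 264 reactions of the class, this change of level shifts a reaction energy by 4.5 kcal/mol and the difference within a pair by 0.5 kcal/mol, median sizes; in eight pairs out of ten the difference changes by at most 1.1 kcal/mol; for the 192 pairs that can be ranked at B3LYP-D3(BJ)/def2-SVP, the ranking at ωB97M-V/def2-TZVP is the same in 148, reversed in none and too close to call in 44; this pair was itself counted.

If the pair is a new one of this class, take the difference as it stands at B3LYP-D3(BJ)/def2-SVP and use that value at ωB97M-V/def2-TZVP: eight pairs out of ten stay within 1.1 kcal/mol; the lower member stays the lower in 148 of 192 pairs that can be ranked; for a single reaction energy the median shift is 4.5 kcal/mol, two times the difference's 0.5 kcal/mol or more; the counts compare one setting with the other and give no verdict on either level.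

In this pair the difference changes by 1.1 kcal/mol, within the rule's 1.1 kcal/mol; the formyl member stays the lower member, at B3LYP-D3(BJ)/def2-SVP and at ωB97M-V/def2-TZVP.

How often such an estimate holds was counted on some computed cases of the class; for further cases it may hold less often.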